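`C[S@@:8](=[O:5])[C:3]1(C)CC[CH2:6]1`

Which bonds change in this step, and how is its barrier corrected? C3, a carbon of the cyclobutane ring, bears a methyl group and the sulfinyl sulfur S8; S8 carries a methyl group of its own and the doubly bonded oxygen O5. C6, the ring neighbour of C3, is a methylene carbon, and H6 is one of its two hydrogens. The step as drawn is `C[S@@:8](=[O:5])[C:3]1(C)CC[CH2:6]1>>C[S:8][OH:5].C[C:3]1=[CH:6]CC1`. The step drawn here, read from left to right, is a sulfoxide syn elimination. The bond H6-C6 breaks and H6-O5 forms. C3-S8 breaks in the same step, and C6-C3 rises to a double bond. One molecule gives two: methanesulfenic acid, in which S8 is singly bonded to O5 and O5 bears the former H6, and methylcyclobutene, with C3 bearing the methyl group and C6 one hydrogen. One level throughout, B3LYP-D3(BJ)/def2-SVP, gas phase, geometries and harmonic frequencies included; in this class one molecule passes through the saddle point; each barrier is taken from the reactant at its lowest located minimum. The zero-point energy is the vibrational energy left at absolute zero; the saddle point's share less the starting point's is added to the electronic barrier. This step's correction, -4.3 kcal/mol, is the barrier with zero-point energy, 22.5 kcal/mol, less the electronic barrier, 26.8 kcal/mol. Among 127 steps of this class the correction runs from -4.3 kcal/mol to -3.6 kcal/mol in four cases of five, with -3.9 kcal/mol as its median; the step told here lies at the lower end of that range. For a further step of the class: its electronic barrier less 3.9 kcal/mol, margin 0.4 kcal/mol: enough in at least four of five counted steps. Here: 26.8 kcal/mol less 3.9 kcal/mol leaves 22.9 kcal/mol, against 22.5 kcal/mol computed: 0.4 kcal/mol apart, inside the margin. With the geometries unchanged, a better level, ωB97M-V/def2-TZVP, gives this step an electronic barrier of 39.7 kcal/mol.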